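`O=C(C(F)(F)F)[C:4]1=[CH:2][C@H:8](c2ccccc2)[S:6](=O)(=O)[CH2:7]1>>O=C(C(F)(F)F)[C:4](/[CH:2]=[CH:8]\c1ccccc1)=[CH2:7].O=[S:6]=O`

`COC[C:4]1=[CH:2][C@H:8](c2ccccc2)[S:6](=O)(=O)[CH2:7]1>>COC[C:4](/[CH:2]=[CH:8]\c1ccccc1)=[CH2:7].O=[S:6]=O`

Read from left to right, both reactions drawn here are of one class: each is a cheletropic loss of sulfur dioxide from a 3-sulfolene to a diene.

One group on C4 is all that separates the two drawings. The trifluoroacetyl member has a ketone carbonyl carbon bonded to C4, and that carbonyl carbon carries a trifluoromethyl group. The methoxymethyl member has a methylene carbon bonded to C4, and that carbon carries a methoxy oxygen. Everything else in the two reactants is identical.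

Each reactant is a five-membered ring of four carbons and one sulfur, and the sulfur carries two oxygens. Going round the ring, a double bond joins C4 and C2, C2 is bonded to C8, C8 carries a hydrogen and a phenyl group and is bonded to S6, and S6 is bonded to the methylene carbon C7, which is bonded to C4.

In both reactions two bonds break, C8-S6 and C7-S6, and S6 leaves with its two oxygens as sulfur dioxide. C8-C2 rises to a double bond, C4-C7 rises to a double bond, and C2-C4 drops to a single bond. The changed group sits directly on C4, an atom with no bond to S6, right next to C7, one of the two carbons that are bonded to S6. The other product is an open-chain diene, with C7 as its methylene end and the phenyl group on C8 at the far end.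

The level B3LYP-D3(BJ)/def2-SVP and the gas phase hold for every barrier here; no lower barrier is named where the two lie within 1.0 kcal/mol; both members' barriers are counted from the reactant at its lowest located minimum; one set of geometries, from B3LYP-D3(BJ)/def2-SVP, serves both kinds of energy, and the harmonic frequencies come from there too; for the free energies every molecule counts as an ideal gas at 1 atm and 298.15 K. In electronic energy the calculation gives 19.9 kcal/mol for the trifluoroacetyl member and 19.1 kcal/mol for the methoxymethyl member: 0.8 kcal/mol apart, and so too close to call. For the trifluoroacetyl member the barrier in free energy is 18.0 kcal/mol, for the methoxymethyl member it is 16.9 kcal/mol: the two lie 1.1 kcal/mol apart, and the methoxymethyl member has the lower barrier. Going from electronic energy to free energy, the barrier of the trifluoroacetyl member moves by -1.9 kcal/mol, that of the methoxymethyl member by -2.2 kcal/mol; the gap, the methoxymethyl member's barrier less the trifluoroacetyl member's, goes from -0.8 kcal/mol to -1.1 kcal/mol: a move of 0.3 kcal/mol. For the 397 pairs counted in this class, which 293 reactions make up, the sizes of the moves have these medians: 2.5 kcal/mol for a barrier, 0.4 kcal/mol for a gap; for eight of ten gaps the move is 1.2 kcal/mol or less; the order that is called in electronic energy, in 225 pairs, stands in free energy in 179, is turned round in none and is too close to call in 46; the count holds this pair too. Turning to a further pair of the class, the gap in free energy is estimated as the gap in electronic energy, plus or minus 1.2 kcal/mol in eight cases of ten; the barriers themselves move at least twice as far: 2.5 kcal/mol in the median against 0.4 kcal/mol; how true the harmonic treatment is lies outside these numbers. This pair's gap moves by 0.3 kcal/mol, within the 1.2 kcal/mol that eight of ten keep; in electronic energy the two are too close to call; in free energy the methoxymethyl member has the lower barrier.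

How often such an estimate holds was counted on some computed cases of the class; for further cases it may hold less often.

The electronic barriers are better taken from ωB97M-V/def2-TZVP, which on the same geometries gives 35.4 kcal/mol for the trifluoroacetyl member and 34.7 kcal/mol for the methoxymethyl member.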